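I start with the drawing, since a chemist reads the groups before anything else. The step is `COc1ccccc1[C:2]1=[CH:5][CH:1]=[CH:8][C@@H:7]1[SiH3:3]>>COc1ccccc1[C@@:2]1([SiH3:3])[CH:5]=[CH:1][CH:8]=[CH:7]1`. The five-membered carbon ring carries two substituents on neighbouring atoms. C7 holds a hydrogen and the silyl group. C2 holds a benzene ring bearing a methoxy group, and C2 is drawn with a ring double bond to C5. On the right-hand side, C2 carries both the silyl group and that benzene ring, while C7 keeps its hydrogen. The Si3-C7 bond breaks and the Si3-C2 bond forms. In the ring, C7-C8 rises to a double bond and C5-C1 rises to a double bond. C2-C5 drops to a single bond and C1-C8 drops to a single bond.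

The step drawn here, read from left to right, is a [1,5]-sigmatropic shift of a silyl group around a cyclopentadiene ring.

The saddle point and the minima on both sides were optimised at B3LYP-D3(BJ)/def2-SVP in gas phase, and each other level is a single point on those structures. How high is the barrier for this silyl shift? What does each of the other levels give, and how far does each number sit from the one at the geometry's own level?

Unless something else is named, an energy here is an electronic energy at B3LYP-D3(BJ)/def2-SVP in the gas phase, and a barrier is counted from the reactant at its lowest located minimum. For this silyl shift, the starting number is a 13.8 kcal/mol barrier in electronic energy above the reactant at its lowest located minimum at B3LYP-D3(BJ)/def2-SVP in the gas phase. The first single point on these structures yields a 15.1 kcal/mol barrier in electronic energy above the reactant at its lowest located minimum at B3LYP/def2-SVP//B3LYP-D3(BJ)/def2-SVP in the gas phase. Next comes a 14.1 kcal/mol barrier in electronic energy above the reactant at its lowest located minimum at B3LYP-D3(BJ)/def2-TZVP//B3LYP-D3(BJ)/def2-SVP in the gas phase. Two further single points remain. One brings an 11.1 kcal/mol barrier in electronic energy above the reactant at its lowest located minimum at M06-2X/6-311+G(d,p)//B3LYP-D3(BJ)/def2-SVP in the gas phase. The other brings a 13.4 kcal/mol barrier in electronic energy above the reactant at its lowest located minimum at ωB97X-D/def2-TZVP//B3LYP-D3(BJ)/def2-SVP in the gas phase.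

Now the two ends of the step, taken in the same sequence. The run opens with a reaction energy in electronic energy between the separate, relaxed molecules of the two sides at B3LYP-D3(BJ)/def2-SVP in the gas phase that comes to 7.3 kcal/mol. Then comes a reaction energy in electronic energy between the separate, relaxed molecules of the two sides at B3LYP/def2-SVP//B3LYP-D3(BJ)/def2-SVP in the gas phase that comes to 8.2 kcal/mol. After it stands a reaction energy in electronic energy between the separate, relaxed molecules of the two sides at B3LYP-D3(BJ)/def2-TZVP//B3LYP-D3(BJ)/def2-SVP in the gas phase that comes to 7.1 kcal/mol. The fourth entry is a reaction energy in electronic energy between the separate, relaxed molecules of the two sides at M06-2X/6-311+G(d,p)//B3LYP-D3(BJ)/def2-SVP in the gas phase that comes to 5.6 kcal/mol. The fifth is a reaction energy in electronic energy between the separate, relaxed molecules of the two sides at ωB97X-D/def2-TZVP//B3LYP-D3(BJ)/def2-SVP in the gas phase that comes to 6.5 kcal/mol.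

Back to the barrier, with each single point set against the starting number. Going from B3LYP-D3(BJ)/def2-SVP to B3LYP/def2-SVP//B3LYP-D3(BJ)/def2-SVP, in electronic energy in the gas phase, raises the barrier, counted from the reactant at its lowest located minimum, by 1.3 kcal/mol. Next, going from B3LYP-D3(BJ)/def2-SVP to B3LYP-D3(BJ)/def2-TZVP//B3LYP-D3(BJ)/def2-SVP, in electronic energy in the gas phase, moves the barrier, counted from the reactant at its lowest located minimum, by 0.3 kcal/mol, which counts as about the same. For the third single point, going from B3LYP-D3(BJ)/def2-SVP to M06-2X/6-311+G(d,p)//B3LYP-D3(BJ)/def2-SVP, in electronic energy in the gas phase, lowers the barrier, counted from the reactant at its lowest located minimum, by 2.7 kcal/mol. And for the fourth, going from B3LYP-D3(BJ)/def2-SVP to ωB97X-D/def2-TZVP//B3LYP-D3(BJ)/def2-SVP, in electronic energy in the gas phase, moves the barrier, counted from the reactant at its lowest located minimum, by 0.4 kcal/mol, which counts as about the same.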